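`C[C:8]#[N+:5][O-:1].FC(F)(F)[N:7]=[CH2:3]`

Exam question: what does exchanging the group on N7 do to the barrier and to the transition state of this ring closure?

The single change is the group on N7: the trifluoromethyl member uses `[CH2:3]=[N:7]C(F)(F)F`, the cyanomethyl member uses `[CH2:3]=[N:7]CC#N`, and both meet the same partner, `CC#[N+][O-]`. In the first, N7 carries a carbon with three fluorine atoms on it; in the second, N7 carries a methylene carbon that bears the cyano group. The trifluoromethyl reaction is drawn as `C[C:8]#[N+:5][O-:1].FC(F)(F)[N:7]=[CH2:3]>>C[C:8]1=[N:5][O:1][CH2:3][N:7]1C(F)(F)F`, and the cyanomethyl reaction differs from it at that group alone.

Reading the drawing, C8-N7 forms and O1-C3 forms, while N7-C3 drops to a single bond and C8-N5 drops to a double bond. The varied group therefore sits directly on an atom that gains a bond. Three questions are open. How high is each barrier? How far has each new bond come at the transition state? Where does each reaction end?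

The barriers come first. Barriers are counted from the separated molecules; unless something else is named they are given in electronic energy, in the gas phase, at ωB97M-V/def2-TZVP//B3LYP-D3(BJ)/def2-SVP. From the trifluoromethyl member to the cyanomethyl member the barrier in electronic energy above the separated molecules at ωB97M-V/def2-TZVP//B3LYP-D3(BJ)/def2-SVP in the gas phase goes up by 1.5 kcal/mol, from 7.8 kcal/mol to 9.3 kcal/mol.

Now the two transition states, bond by bond. By bond order is meant the Wiberg bond order in the IAO basis, at B3LYP-D3(BJ)/def2-SVP. The transition state is early in both members. N7 is the atom that carries the group, and the bond to ask about at this atom is C8-N7. The two members are about the same in the mean share of their change in bond order that the two forming bonds have made, the share of its change in bond order that C8-N7 has made and the synchronicity, all at the transition state.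

The other new bond is O1-C3, and its carbon, C3, is the neighbour of N7. The share of its change in bond order that O1-C3 has made at the transition state of the cyanomethyl member, 25%, is smaller than that at the transition state of the trifluoromethyl member, 32%. Setting the two new bonds of one structure side by side, O1-C3 and C8-N7 are about equally far along at the transition state of the trifluoromethyl member.

The products are `CC1=NOCN1C(F)(F)F` and `CC1=NOCN1CC#N`, each with a five-membered ring. The reaction energy in electronic energy between the separate, relaxed molecules of the two sides at ωB97M-V/def2-TZVP//B3LYP-D3(BJ)/def2-SVP in the gas phase for the trifluoromethyl member, -45.3 kcal/mol, and that for the cyanomethyl member, -45.9 kcal/mol, are about the same.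

For the barriers at the level of the geometries, the barrier in electronic energy above the separated molecules at B3LYP-D3(BJ)/def2-SVP in the gas phase for the trifluoromethyl member, 5.0 kcal/mol, and that for the cyanomethyl member, 5.8 kcal/mol, are about the same.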